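Which bonds change, and between which atoms, in `C[N+:2](=[CH2:1])[CH-:8]/[CH:5]=[C:3](/F)[CH3:6]>>C[N:2]([CH3:1])/[CH:8]=[CH:5]\[C:3](F)=[CH2:6]`? As drawn, from left to right, this step is a [1,6] shift of hydrogen from a methyl group, cis to the dipole on the far carbon of the vinyl group, to the methylene end of a vinyl azomethine ylide, giving an N-methyl-1-aminodiene. H6-C1 has to be made and H6-C6 has to be broken: H6 passes from C6 to C1. The reactant is an azomethine ylide with a formal positive charge on N2 and a formal negative charge on C8. N2 carries a methyl group and is double-bonded to C1, the methylene end of the ylide. C8 is joined to C5, and C5 is double-bonded to C3. C3 carries fluorine and the methyl group whose carbon is C6. The product is a diene with no formal charges. N2-C1 drops to a single bond, and C1 is now a second methyl group on N2. C3-C5 drops to a single bond. C5-C8 rises to a double bond, and C6-C3 rises to a double bond, which makes C6 a methylene end on C3.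

By reaction energy is meant the difference between the reactant and the product, each at its lowest located minimum; the comparison is of electronic energies in the gas phase; the two levels differ in how the energy is computed, not in the structures: the geometries are those of B3LYP-D3(BJ)/def2-SVP. From M06-2X/def2-TZVP to ωB97M-V/def2-TZVP this step's reaction energy goes from -23.2 kcal/mol to -24.6 kcal/mol: a shift of -1.4 kcal/mol. Among the 127 steps counted for this class, the same change of level shifts the reaction energy by -1.7 kcal/mol in the median, by -2.6 kcal/mol to -1.0 kcal/mol in eight of ten; this step, one of those counted, lies inside that span. For a further step in this class, the reaction energy at ωB97M-V/def2-TZVP is estimated as the one at M06-2X/def2-TZVP less 1.7 kcal/mol, give or take 0.9 kcal/mol (how far that span reaches from its median); that margin is on the change of level alone; the margin, 0.9 kcal/mol, is more than half of the median's 1.7 kcal/mol: the rule tells which way the reaction energy shifts rather than by how much. Worked on this step, -23.2 kcal/mol less 1.7 kcal/mol makes -24.9 kcal/mol; the value computed at ωB97M-V/def2-TZVP is -24.6 kcal/mol, a gap of 0.3 kcal/mol, inside the margin; the rule aside, 1.4 kcal/mol separates the value at M06-2X/def2-TZVP from the value at ωB97M-V/def2-TZVP.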